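`O=c1o[cH:6][cH:5][cH:4][cH:9]1.c1cc([CH:1]=[CH2:3])ccn1>>O=C1O[C@H:6]2[CH:5]=[CH:4][C@@H:9]1[C@H:1](c1ccncc1)[CH2:3]2`

`O=c1o[cH:6][cH:5][cH:4][cH:9]1.C1CC1[CH:1]=[CH2:3]>>O=C1O[C@@H:6]2[CH:5]=[CH:4][C@H:9]1[C@@H:1](C1CC1)[CH2:3]2`

Read from left to right, both reactions drawn here are of one class: each is a Diels-Alder reaction of a 2-pyrone with an alkene.

One change separates the two drawings: the group on C1 of the alkene. The 4-pyridyl member carries a pyridine ring there, six ring atoms with one nitrogen, joined through the carbon opposite that nitrogen. The cyclopropyl member carries a three-membered carbon ring, joined through one of its carbons. The other partner is the same molecule in both reactions: a six-membered ring made of the ring oxygen, the carbonyl carbon, C9, C4, C5 and C6, drawn with double bonds at C9-C4 and C5-C6. Note to self: the diene ends are C9, next to the carbonyl carbon, and C6, next to the ring oxygen. The alkene has C1 at its substituted end and C3, a methylene, at the other. The bond changes are the same for both members. Two bonds form: C9-C1 and C6-C3. Nothing breaks outright. C1-C3 drops to a single bond, as do C9-C4 and C5-C6, and C4-C5 rises to a double bond. The varied group sits directly on a reacting atom: C1 gains its bond to C9 and keeps the group. Both products are bicyclic lactones with C9 and C6 as bridgeheads, linked by three bridges of two atoms each: C4-C5, C1-C3, and the carbonyl carbon with the ring oxygen.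

No structure is optimised anew for either level: the geometries are those of B3LYP-D3(BJ)/def2-SVP; the numbers compared are electronic energies in the gas phase; two barriers that lie 1.0 kcal/mol or less apart count as too close to call; the zero of both barriers is the separated molecules.

The 4-pyridyl member comes to a barrier of 13.6 kcal/mol at B3LYP-D3(BJ)/def2-SVP, the cyclopropyl member to one of 16.4 kcal/mol, a gap of 2.8 kcal/mol with the 4-pyridyl member as the lower.

At B3LYP-D3(BJ)/def2-TZVP, the 4-pyridyl member has a barrier of 17.1 kcal/mol and the cyclopropyl member one of 19.9 kcal/mol; the gap is 2.8 kcal/mol, and the lower barrier is the 4-pyridyl member's.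

From B3LYP-D3(BJ)/def2-SVP to B3LYP-D3(BJ)/def2-TZVP the 4-pyridyl member's barrier moves by +3.5 kcal/mol and the cyclopropyl member's by +3.5 kcal/mol; the gap, the cyclopropyl member's barrier less the 4-pyridyl member's, stays at +2.8 kcal/mol: no move, to the tenth.

Taking the counted pairs of the class together, 178 pairs of 125 reactions, a single barrier moves by a median of 4.0 kcal/mol, the gap of a pair by a median of 0.4 kcal/mol, signs left aside; eight of ten gaps keep within 0.9 kcal/mol; the order that is called at B3LYP-D3(BJ)/def2-SVP, in 128 pairs, stands at B3LYP-D3(BJ)/def2-TZVP in 116, is turned round in 1 and is too close to call in 11; this pair is among those counted.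

Turning to a further pair of the class, the estimate of the gap at B3LYP-D3(BJ)/def2-TZVP is the gap at B3LYP-D3(BJ)/def2-SVP, to within 0.9 kcal/mol in eight cases of ten; the barriers themselves move at least twice as far: 4.0 kcal/mol in the median against 0.4 kcal/mol; what is counted is how the change of level carries through a pair, not the error of either level.

The gap of this pair moves by 0.0 kcal/mol, which lies within the 0.9 kcal/mol of eight in ten; and the order stands: the lower barrier is the 4-pyridyl member's at B3LYP-D3(BJ)/def2-SVP and at B3LYP-D3(BJ)/def2-TZVP.

How often such an estimate holds was counted on some computed cases of the class; for further cases it may hold less often.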